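The bonds that have to be made and broken can be read from the labelled reaction: `FC(F)[CH2:8][OH:7].C[N:6]=[CH2:4]>>FC(F)[CH:8]=[O:7].C[NH:6][CH3:4]`. As drawn, from left to right, this step is an uncatalysed transfer of two hydrogens from an alcohol to an imine. H8-C4 and H7-N6 form, while H8-C8 and O7-H7 break. The alcohol has its hydroxyl oxygen O7 on C8, a carbon that bears H8, one further hydrogen and a difluoromethyl group. The imine has a methyl group on N6 and a methylene end, C4, double-bonded to N6. H8 passes from C8 to C4, and H7 passes from O7 to N6. C8-O7 rises to a double bond, giving an aldehyde whose carbonyl carbon C8 bears the difluoromethyl group. C4-N6 drops to a single bond, giving an amine in which N6 carries the former H7 and two methyl groups, one of them formed from C4. A barrier is counted from the separated molecules; the geometries are those optimised in the gas phase, and a solvent model enters by single-point energies on them; barriers are told in electronic energy, at B3LYP-D3(BJ)/def2-SVP. In the gas phase this step's barrier is 17.2 kcal/mol; in a conductor-like polarizable continuum model of toluene it is 17.8 kcal/mol, and the shift is +0.6 kcal/mol. In the class as counted, 167 steps, the shifts centre on a median of +0.8 kcal/mol, with eight of ten inside +0.4 kcal/mol to +1.1 kcal/mol; this step, itself counted, lies within that span. Should a further step of the class come up, add 0.8 kcal/mol to the value in the gas phase, and the result estimates that step's barrier in the conductor-like model of toluene; that estimate has a margin of 0.4 kcal/mol, the farthest that the span runs from its median; that margin is on the change of medium alone. With this step's own numbers the rule reads 17.2 kcal/mol plus 0.8 kcal/mol, or 18.0 kcal/mol, and the calculation in the conductor-like model of toluene has 17.8 kcal/mol; the gap, 0.2 kcal/mol, lies inside the margin; the barrier in the gas phase, left as it is, lies 0.6 kcal/mol from the value computed in the conductor-like model of toluene. This step's gas-phase barrier is better taken from ωB97M-V/def2-TZVP, which on the same geometries gives 28.4 kcal/mol.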